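Bonds to make and break in `F[Si:4](F)(F)[CH2:8]/[CH:1]=[CH:6]/C1CCC1>>F[Si:4](F)(F)[C@H:6](C1CCC1)[CH:1]=[CH2:8]`: Si4-C6 forms and Si4-C8 breaks, moving the silicon from one end of a three-carbon chain to the other. Notes to self on the starting molecule: the chain runs C8, C1, C6, with C8 a methylene carbon bonded to Si4, and the drawn double bond is C1-C6, trans across it. Si4 bears three fluorines and, as drawn, C8 as its only carbon. C1 carries one hydrogen and stands in the middle of the chain. C6 carries one hydrogen and a cyclobutyl group, at the other end of the chain from silicon. That cyclobutyl group is a saturated ring of four carbons, attached through one ring carbon. In the same step the double bond shifts: C8-C1 rises to a double bond and C1-C6 drops to a single bond. What is new in the product: C8 is a methylene end with silicon gone from it, and C6 bears Si4, the cyclobutyl group, one hydrogen and C1. Those are four different groups on C6, a stereocentre drawn as a single configuration.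

34 reactions that we have computed ourselves make up a card (a summary in numbers, counted over reactions of one class) of this reaction's class: each is, as drawn, a 1,3-silyl shift of an allylsilane; without exception they start from an allylsilane with an (E) group at position 3 and three fluorines on silicon. At ωB97M-V/def2-TZVP//B3LYP-D3(BJ)/def2-SVP in the gas phase, all energies are electronic; a barrier counts from the minimum at the reactant end of the path. The barriers on the card centre on a median of 47.0 kcal/mol and, for eight of ten, stay between 44.6 kcal/mol and 50.2 kcal/mol. With each member left out in turn, the median of the others misses its barrier by 1.5 kcal/mol on the mean and comes within two kcal/mol for 71% of them. The other members' median gives this reaction 47.0 kcal/mol. Calculated, this reaction's barrier is 46.6 kcal/mol. That lies inside the span of the card's middle eight tenths. The estimate missed by 0.4 kcal/mol, too high; that is smaller than the card's mean error of 1.5 kcal/mol. At the saddle point, eight of ten of the card's reactions show Si4-C6 at 2.14 Å to 2.20 Å; estimate 2.18 Å, calculation 2.16 Å; eight of ten of the card's reactions show Si4-C8 at 2.15 Å to 2.23 Å; estimate 2.21 Å, calculation 2.17 Å.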